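How high is the barrier of the step drawn below, and how far does that number differ from level to level?

The step as drawn is `[N-:6]=[N+:4]=[O:2].Brc1ccc(C[C:1]#[CH:7])cc1>>Brc1ccc(C[c:1]2[o:2][n:4][n:6][cH:7]2)cc1`. On the left, O2 is one end of a three-atom chain, N4 is its central nitrogen with the formal positive charge, and N6 is the other end with the formal negative charge. In the alkyne, C1 carries the methylene group that links it to the bromine-bearing benzene ring, and C7 carries a hydrogen. As drawn, from left to right, this step is a 1,3-dipolar cycloaddition of nitrous oxide to an alkyne. Two bonds must form, O2-C1 and N6-C7. In the drawn product these close a five-membered ring, in which O2 stands between C1 and N4, N6 stands between N4 and C7, and C1 stays bonded to C7. At the saddle point the reacting atoms form a ring of five atoms.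

That saddle point and the minima on both sides were optimised at B3LYP-D3(BJ)/def2-SVP, and each other level is a single point on those geometries. Three things remain open. What barrier does each level give? What reaction energy does each level give? How large is each shift against the level of the geometry?

Energies are given in electronic energy at B3LYP-D3(BJ)/def2-SVP in the gas phase and a barrier is counted from the separated molecules, unless something else is named. The optimised saddle point lies at a 22.0 kcal/mol barrier in electronic energy above the separated molecules at B3LYP-D3(BJ)/def2-SVP in the gas phase. With the basis set unchanged, the first single point gives a 25.9 kcal/mol barrier in electronic energy above the separated molecules at B3LYP/def2-SVP//B3LYP-D3(BJ)/def2-SVP in the gas phase. A second single point, on another basis set, brings a 25.6 kcal/mol barrier in electronic energy above the separated molecules at M06-2X/6-31G(d)//B3LYP-D3(BJ)/def2-SVP in the gas phase. For the third single point the calculation finds a 30.0 kcal/mol barrier in electronic energy above the separated molecules at ωB97X-D/def2-TZVP//B3LYP-D3(BJ)/def2-SVP in the gas phase.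

Now the product side, with the levels in the same order. The optimised minima give a reaction energy that comes to -47.1 kcal/mol in electronic energy between the separate, relaxed molecules of the two sides at B3LYP-D3(BJ)/def2-SVP in the gas phase. The first single point yields a reaction energy that comes to -42.8 kcal/mol in electronic energy between the separate, relaxed molecules of the two sides at B3LYP/def2-SVP//B3LYP-D3(BJ)/def2-SVP in the gas phase. Next stands a reaction energy that comes to -53.6 kcal/mol in electronic energy between the separate, relaxed molecules of the two sides at M06-2X/6-31G(d)//B3LYP-D3(BJ)/def2-SVP in the gas phase. The third single point brings a reaction energy that comes to -45.1 kcal/mol in electronic energy between the separate, relaxed molecules of the two sides at ωB97X-D/def2-TZVP//B3LYP-D3(BJ)/def2-SVP in the gas phase.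

What remains is the size of each shift in the barrier. For the first single point, from B3LYP-D3(BJ)/def2-SVP to B3LYP/def2-SVP//B3LYP-D3(BJ)/def2-SVP the barrier, counted from the separated molecules, rises by 3.9 kcal/mol; both barriers are in electronic energy in the gas phase. For the second, from B3LYP-D3(BJ)/def2-SVP to M06-2X/6-31G(d)//B3LYP-D3(BJ)/def2-SVP the barrier, counted from the separated molecules, rises by 3.6 kcal/mol; both barriers are in electronic energy in the gas phase. For the third, from B3LYP-D3(BJ)/def2-SVP to ωB97X-D/def2-TZVP//B3LYP-D3(BJ)/def2-SVP the barrier, counted from the separated molecules, rises by 8.0 kcal/mol; both barriers are in electronic energy in the gas phase.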